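To make and break in `CC(=O)OC[N+:3]([BH3-:8])=[C:7](C)C>>CC(=O)OC[N:3]([BH2:8])[CH:7](C)C`: H8-C7 forms and B8-H8 breaks, with the hydrogen H8 crossing from B8 to C7. The reactant is one neutral molecule with two formal charges on neighbouring atoms, plus on N3 and minus on B8, and those two atoms are directly bonded. B8 holds three hydrogens, H8 among them, and nothing else besides N3. N3 has a double bond to C7 and a third substituent, a methylene carbon. That methylene carries the singly bonded oxygen of an acetate ester, which places the ester carbonyl carbon three bonds from N3. C7 carries two methyl groups and no hydrogen. In the same step, C7-N3 drops to a single bond. In the product C7 bears the former H8 beside its two methyl groups, which makes the group on N3 an isopropyl group, and B8 bears two hydrogens, with the formal charges on both N3 and B8 gone. We have computed 57 reactions of this reaction's class ourselves and counted them into a card (a summary in numbers, counted over reactions of one class); as drawn, each of them is a hydride shift from boron to carbon in the Lewis adduct of a borane and an imine; without exception they start from the adduct of borane, dimethylborane, or another borane with a hydrogen on boron, and the N-methylimine of cyclobutanone, an imine of formaldehyde, an imine of acetone, or an N-methyl ketimine with two identical carbon groups on the imine carbon, and have their barrier counted from that adduct, not from the free reactants. The setting: electronic energy, ωB97M-V/def2-TZVP//B3LYP-D3(BJ)/def2-SVP, the gas phase; a barrier is measured from the minimum at the reactant end of the path. The barriers on the card centre on a median of 25.1 kcal/mol and, for eight of ten, stay between 20.9 kcal/mol and 28.8 kcal/mol. As an estimate for a member left out, the median of the others has a mean absolute error of 2.6 kcal/mol; for 49% of the members it lies within two kcal/mol. Made without this reaction, the estimate is 25.1 kcal/mol. 23.5 kcal/mol is the barrier from this reaction's own calculation. That lies inside the span of the card's middle eight tenths. By 1.6 kcal/mol the estimate is too high: a miss smaller than the card's mean error, 2.6 kcal/mol. At the saddle point, H8-C7 measures 1.88 Å to 1.99 Å in eight of ten of the card's reactions, 1.92 Å by the card's estimate and 1.98 Å in the calculation; B8-H8 measures 1.25 Å to 1.27 Å in eight of ten of the card's reactions, 1.26 Å by the card's estimate and 1.25 Å in the calculation.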